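`C[C:1]#[C:4][CH2:2][N@@+:7](C)(c1ccc([N+](=O)[O-])cc1)[O-:5]`

Start at the nitrogen, everyone. N7 carries a formal positive charge and four groups: a methyl group, a benzene ring with a nitro group opposite the nitrogen, the negatively charged oxygen O5, and the methylene carbon C2. Beside C2 stands the alkyne: C4 is triple-bonded to C1, and C1 carries another methyl group. Here is the step as drawn: `C[C:1]#[C:4][CH2:2][N@@+:7](C)(c1ccc([N+](=O)[O-])cc1)[O-:5]>>C[C:1](=[C:4]=[CH2:2])[O:5][N:7](C)c1ccc([N+](=O)[O-])cc1`.

As drawn, from left to right, this step is a [2,3] shift of propargylamine N-oxides to O-allenyl hydroxylamines.

What must change? C1-O5 forms and C2-N7 breaks. C4-C2 rises to a double bond, and C1-C4 is drawn triple on the left and double on the right. The charges on N7 and O5 are gone in the product, and you are left with a chain of three carbons joined by two double bonds.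

So how high is the barrier to this rearrangement? And is that one number, or does it depend on the kind of energy, the level and the medium you choose? Let us fix our terms: here the level is ωB97M-V/def2-TZVP//B3LYP-D3(BJ)/def2-SVP in the gas phase, energies are told in electronic energy and a barrier is measured from the reactant at its lowest located minimum, save where something else is named.

On that footing, the calculation assigns the step a 19.1 kcal/mol barrier at ωB97M-V/def2-TZVP//B3LYP-D3(BJ)/def2-SVP in the gas phase, in electronic energy, above the reactant at its lowest located minimum.

Now walk through the kinds of energy. Bring in the vibrations at their lowest level, and the step shows a 17.4 kcal/mol barrier at ωB97M-V/def2-TZVP//B3LYP-D3(BJ)/def2-SVP in the gas phase, in electronic energy with zero-point energy, above the reactant at its lowest located minimum. Enthalpy comes next, with a 17.4 kcal/mol barrier at ωB97M-V/def2-TZVP//B3LYP-D3(BJ)/def2-SVP in the gas phase, in enthalpy, above the reactant at its lowest located minimum. What about free energy? Here you find a 16.3 kcal/mol barrier at ωB97M-V/def2-TZVP//B3LYP-D3(BJ)/def2-SVP in the gas phase, in free energy (harmonic, 1 atm), above the reactant at its lowest located minimum.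

The treatment of low modes after Grimme gives each vibration an entropy between that of a harmonic oscillator and that of a free rotor, closer to the rotor the softer the vibration, while zero-point energy and enthalpy stay harmonic. With that treatment, the step carries a 16.9 kcal/mol barrier at ωB97M-V/def2-TZVP//B3LYP-D3(BJ)/def2-SVP in the gas phase, in free energy (low modes after Grimme, 1 atm), above the reactant at its lowest located minimum.

And the standard state? Change it, and the harmonic treatment shows a 16.3 kcal/mol barrier at ωB97M-V/def2-TZVP//B3LYP-D3(BJ)/def2-SVP in the gas phase, in free energy (harmonic, 1 M), above the reactant at its lowest located minimum. The Grimme treatment shows a 16.9 kcal/mol barrier at ωB97M-V/def2-TZVP//B3LYP-D3(BJ)/def2-SVP in the gas phase, in free energy (low modes after Grimme, 1 M), above the reactant at its lowest located minimum.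

Next, keep the geometries and swap the level: the barrier in electronic energy above the reactant at its lowest located minimum in the gas phase, always with the saddle point and the minima on both sides as optimised at B3LYP-D3(BJ)/def2-SVP, comes to 11.2 kcal/mol at B3LYP-D3(BJ)/def2-SVP, 14.8 kcal/mol at PBE0-D3(BJ)/def2-TZVP, 18.0 kcal/mol at ωB97X-D/6-311+G(d,p) and 19.1 kcal/mol at ωB97M-V/def2-TZVP. How do these compare with the level of the geometry itself? Going from B3LYP-D3(BJ)/def2-SVP to PBE0-D3(BJ)/def2-TZVP//B3LYP-D3(BJ)/def2-SVP, in electronic energy in the gas phase, raises the barrier, counted from the reactant at its lowest located minimum, by 3.6 kcal/mol. Likewise, going from B3LYP-D3(BJ)/def2-SVP to ωB97X-D/6-311+G(d,p)//B3LYP-D3(BJ)/def2-SVP, in electronic energy in the gas phase, raises the barrier, counted from the reactant at its lowest located minimum, by 6.8 kcal/mol.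

Last comes the medium, where you have four continuum treatments to go through. For the solvent of low polarity on our list, going from the gas phase to a conductor-like polarizable continuum model of toluene at B3LYP-D3(BJ)/def2-SVP, in electronic energy, moves the barrier, counted from the reactant at its lowest located minimum, by 0.8 kcal/mol: the two values count as about the same. Its second model tells you that going from the gas phase to the SMD (solvation model based on density) continuum model of toluene at B3LYP-D3(BJ)/def2-SVP, in electronic energy, moves the barrier, counted from the reactant at its lowest located minimum, by 0.6 kcal/mol: the two values count as about the same. Turning to the other solvent, going from the gas phase to a conductor-like polarizable continuum model of acetonitrile at B3LYP-D3(BJ)/def2-SVP, in electronic energy, raises the barrier, counted from the reactant at its lowest located minimum, by 1.3 kcal/mol. With its second model, going from the gas phase to the SMD (solvation model based on density) continuum model of acetonitrile at B3LYP-D3(BJ)/def2-SVP, in electronic energy, moves the barrier, counted from the reactant at its lowest located minimum, by 0.8 kcal/mol: the two values count as about the same.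

And where does the step lead? The step shows a reaction energy of -28.0 kcal/mol at B3LYP-D3(BJ)/def2-SVP in the gas phase, in electronic energy, between the minima at the two ends of the path. It also shows a reaction energy of -20.3 kcal/mol at ωB97M-V/def2-TZVP//B3LYP-D3(BJ)/def2-SVP in the gas phase, in electronic energy, between the minima at the two ends of the path.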